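For `F[C:3]F.CN(C)C(=O)[C:7]1=[CH:2]CCC1>>CN(C)C(=O)[C@:7]12CCC[C@H:2]1[C:3]2(F)F`, the discussion starts with the frontier orbital energies of the two reactants. Partner A is `F[C:3]F`, which bears C3, and partner B is `CN(C)C(=O)[C:7]1=[CH:2]CCC1`, which bears C2 and C7. As drawn, from left to right, this step is an addition of a singlet carbene to an alkene (cyclopropanation). For partner A the calculation places the HOMO of partner A at -8.2 eV at B3LYP-D3(BJ)/def2-SVP and the LUMO of partner A at -2.4 eV at B3LYP-D3(BJ)/def2-SVP. Partner B has the HOMO of partner B at -6.3 eV at B3LYP-D3(BJ)/def2-SVP and the LUMO of partner B at -0.3 eV at B3LYP-D3(BJ)/def2-SVP. Which pairing of a filled with an empty orbital lies closer in energy? The gap from the HOMO of partner B to the LUMO of partner A at B3LYP-D3(BJ)/def2-SVP, 4.0 eV, is smaller than the gap from the HOMO of partner A to the LUMO of partner B at B3LYP-D3(BJ)/def2-SVP, 8.0 eV. These orbital energies describe the separate partners, and the question of where charge goes at the saddle point remains open for now.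

The drawn structures give the rest of the starting point. C3 bears two fluorine atoms and nothing else. C7 and C2 are the two ends of the double bond in partner B, and each of them is also bonded to a ring carbon. C7 carries the dimethylamide group, whereas C2 carries a hydrogen, so the two ends of the double bond differ in their substituents. Partner B contains a five-membered ring. The drawn product holds a three-membered ring fused to that five-membered ring. Two bonds have to form, C3-C7 and C3-C2, and C7-C2 drops to a single bond.

By bond order is meant the Wiberg bond order in the IAO basis, by charge the IAO charge, at B3LYP-D3(BJ)/def2-SVP. What do the two forming bonds look like at the transition state, and how far has each one come? The optimised structure has lengths of 2.53 Å for C3-C7 and 1.97 Å for C3-C2 at the transition state. For comparison, the finished ring has C3-C7 measuring 1.49 Å at the product end of the path and C3-C2 measuring 1.48 Å. The saddle point itself has C3-C7 with a bond order of 0.34 at the transition state, C3-C2 with a bond order of 0.45 and C7-C2 with a bond order of 1.43. Expressed as progress, C3-C7 stands at 33% of its change in bond order, and C3-C2 stands at 43% of its change in bond order. Where between reactant and product does this structure lie? On average the two forming bonds stand at 38% of their change in bond order, and this is an early transition state. Is there an intermediate stage on the way? In the calculation, along the path the bonds change in one stage.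

Which way has charge moved by this point? Partner B has given up 0.18 e of charge at the transition state, and partner A has taken up 0.18 e of charge at the transition state.

The remaining questions concern energy. Unless something else is named, barriers are counted from the complex of the two partners and given in free energy (low modes after Grimme, 1 atm), in the gas phase, at PBE0-D3(BJ)/def2-TZVP//B3LYP-D3(BJ)/def2-SVP. What does it cost to bend each partner into its shape at the saddle point? The electronic distortion energy of partner B at B3LYP-D3(BJ)/def2-SVP in the gas phase, 6.4 kcal/mol, is larger than that of partner A, 1.5 kcal/mol. Against this cost stands an electronic interaction energy of -8.0 kcal/mol between the two distorted partners at the transition state at B3LYP-D3(BJ)/def2-SVP in the gas phase. How high is the barrier? The step carries a barrier that comes to 5.8 kcal/mol in free energy (low modes after Grimme, 1 atm) above the complex of the two partners at PBE0-D3(BJ)/def2-TZVP//B3LYP-D3(BJ)/def2-SVP in the gas phase. And where does the step end? The path closes with a reaction energy that comes to -51.2 kcal/mol in free energy (low modes after Grimme, 1 atm) between the minima at the two ends of the path at PBE0-D3(BJ)/def2-TZVP//B3LYP-D3(BJ)/def2-SVP in the gas phase.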